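What happens when acetic acid meets aminomethanediol, and how high is the barrier of that step?

Start with the two carbons that react. In acetic acid, `C[C:7](=O)[OH:3]`, C7 is the carbonyl carbon: it carries a methyl group, a doubly bonded oxygen and the hydroxyl oxygen O3. In aminomethanediol, `N[CH:4](O)O`, C4 has four single bonds: to an amino group, to two hydroxyl groups and to the hydrogen H4. Both reacting carbons bear oxygen as drawn, and C4 bears nitrogen as well. Written out in full, the step is `C[C:7](=O)[OH:3].N[CH:4](O)O>>C[C:7](=O)[C:4](N)(O)O.[OH2:3]`.

A carbon-carbon bond forms, a hydrogen-oxygen bond forms, a carbon-hydrogen bond breaks and a carbon-oxygen bond breaks: this step and the other members of its class, steps that start from two molecules, taken from a public data set and computed anew, share this pattern of bonds.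

Membership goes by the changing bonds and by which of them share an atom, not by what else the molecules bear; the largest member has 10 non-hydrogen atoms.

Now take the bonds one at a time. On the acid, C7-O3 breaks, which parts the hydroxyl group from the carbonyl carbon. On the other molecule, C4-H4 breaks. C4-C7 forms and joins the two molecules through their carbons, and H4-O3 forms on the oxygen that C7 has lost. At the saddle point the reacting atoms C4, H4, O3 and C7 form a ring of four atoms. New in the product, `C[C:7](=O)[C:4](N)(O)O`, is the C4-C7 bond: C7 now bears the methyl group, its doubly bonded oxygen and C4, and C4 bears the amino group, the two hydroxyl groups and C7. The second product is water, `[OH2:3]`, where O3 holds the former H4 beside the hydrogen it carried in the acid.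

In this class two molecules meet at the saddle point; its barriers here are measured from the separated molecules, at B3LYP-D3(BJ)/def2-SVP, on that level's own geometries and harmonic frequencies, each gas ideal at 1 atm, 298.15 K.

Three terms lead from the electronic barrier to the free energy of activation: zero-point energy, thermal enthalpy, and minus the temperature times the entropy, each as a change.

This step's barrier is 71.4 kcal/mol in electronic energy and 80.4 kcal/mol in free energy: a correction of +9.0 kcal/mol.

+12.9 kcal/mol is the entropy term by itself: where two molecules moved and turned freely, one unit does so at the saddle point, and the rest has become vibration.

The class is counted over 71 steps: their median correction is +8.2 kcal/mol, and four in five of them fall between +6.4 kcal/mol and +9.4 kcal/mol; the step told here lies inside that range.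

On a further step of the class add 8.2 kcal/mol to the electronic barrier and keep a margin of 1.8 kcal/mol: that held in at least four of five counted steps.

On this step the rule predicts 79.6 kcal/mol, the calculation finds 80.4 kcal/mol, 0.8 kcal/mol away, inside the margin.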